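Question: what separates the barrier of the step `C[S:7](C)=O.CC(C)[C:6](=[O:1])[O:4][OH:9]>>C[S:7](C)(=O)=[O:9].CC(C)[C:6]([OH:1])=[O:4]` between two kinds of calculation, where does this step stand among its class, and what allowance carries over to a next step of that class?

On the left, the sulfur S7 bears two methyl groups and one oxygen. In the other molecule, O9 bears H9 and is bonded to O4, and O4 is bonded to the carbonyl carbon C6, which also carries the double-bonded O1 and an isopropyl group. The step drawn here, read from left to right, is an oxidation of a sulfoxide to a sulfone by a peracid. The barrier is computed for the neutral sulfoxide and the neutral peracid in the gas phase, so it gives no rate, and this step alone does not show how a sulfoxide compares with its sulfide.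

S7-O9 forms, and it is the new bond of the sulfone, whose sulfur now bears two oxygens and two methyl groups. O9-O4 breaks and O9-H9 breaks. H9-O1 forms, and in the same step C6-O1 drops to a single bond and O4-C6 rises to a double bond, which gives a carboxylic acid with the former H9 on O1 and O4 as its carbonyl oxygen.

Both barriers are electronic energies in the gas phase, counted from the separated molecules, on geometries from B3LYP-D3(BJ)/def2-SVP. Between B3LYP-D3(BJ)/def2-SVP and ωB97M-V/def2-TZVP this step's barrier moves by +11.9 kcal/mol: from 5.9 kcal/mol to 17.8 kcal/mol. For that change the class's median is +11.9 kcal/mol over 44 steps computed alike; eight of ten lie between +11.0 kcal/mol and +13.0 kcal/mol; this step lies inside that span. The rule to carry over to a next step of this class computed alike: barrier at B3LYP-D3(BJ)/def2-SVP plus the class's median gives the barrier at ωB97M-V/def2-TZVP, within 1.1 kcal/mol for eight of ten or more of the steps counted. This step's own barriers, 5.9 kcal/mol at B3LYP-D3(BJ)/def2-SVP and 17.8 kcal/mol at ωB97M-V/def2-TZVP, differ by 11.9 kcal/mol; adding the median gives 17.8 kcal/mol and leaves 0.0 kcal/mol: within the allowance. This step is itself among the 44 steps counted.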